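Which bonds have to be made and broken in `C=[CH:1]C[CH:9]=[O:4].N[NH2:3]>>C=[CH:1]C[CH:9]([OH:4])[NH:3]N`? Read off the drawing, C9-N3, O4-H1 and C1-H3 form, N3-H3 and C1-H1 break, and C9-O4 drops to a single bond.

Where does each hydrogen go? H3 starts on N3 and ends on C1; H1 starts on C1 and ends on O4. So C1 trades one hydrogen for another, N3 joins C9, the carbon of the aldehyde group, and O4 ends as a hydroxyl oxygen.

What does the step look like at its saddle point? In the calculation the reacting atoms there form a ring of six atoms. The saddle point and the minima on both sides were optimised at B3LYP-D3(BJ)/def2-SVP; M06-2X/def2-TZVP and ωB97M-V/def2-TZVP are single points on those structures. Two questions stay open: how high is the barrier at the level of the optimisation, and what do the two single-point levels give for it?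

Start with the level of the optimisation. Throughout, barriers are counted from the separated molecules; unless something else is named they are given in electronic energy, in the gas phase, at B3LYP-D3(BJ)/def2-SVP. The step faces a barrier of 45.1 kcal/mol in electronic energy above the separated molecules at B3LYP-D3(BJ)/def2-SVP in the gas phase.

Next comes M06-2X/def2-TZVP, on the structures from the optimisation. What does it give for this saddle point? The calculation yields a barrier of 49.1 kcal/mol in electronic energy above the separated molecules at M06-2X/def2-TZVP//B3LYP-D3(BJ)/def2-SVP in the gas phase. Set against B3LYP-D3(BJ)/def2-SVP, M06-2X/def2-TZVP//B3LYP-D3(BJ)/def2-SVP raises the barrier, counted from the separated molecules, by 4.1 kcal/mol, both in electronic energy in the gas phase.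

And ωB97M-V/def2-TZVP, the other single-point level? There the step carries a barrier of 49.3 kcal/mol in electronic energy above the separated molecules at ωB97M-V/def2-TZVP//B3LYP-D3(BJ)/def2-SVP in the gas phase. Set against B3LYP-D3(BJ)/def2-SVP, ωB97M-V/def2-TZVP//B3LYP-D3(BJ)/def2-SVP raises the barrier, counted from the separated molecules, by 4.3 kcal/mol, both in electronic energy in the gas phase.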